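Methanol, `[CH3:7][OH:6]`, carries its hydroxyl group on C7: O6 bears H6, and C7 bears three hydrogens, among them H7, and no further carbon. The aldehyde `FC(F)C[CH:9]=[O:3]` has C9 double-bonded to O3; C9 bears one hydrogen and is joined to a methylene carbon, and that methylene carbon is joined to a difluoromethyl group. Both fluorines therefore stand on the carbon two bonds from C9. Neither molecule contains a ring, and both are neutral. The step as drawn is `[CH3:7][OH:6].FC(F)C[CH:9]=[O:3]>>[CH2:7]=[O:6].FC(F)C[CH2:9][OH:3]`. The step drawn here, read from left to right, is an uncatalysed transfer of two hydrogens from an alcohol to a carbonyl group.

Six named atoms take part: C7, O6 and the two hydrogens H7 and H6 of the alcohol, and C9 and O3 of the aldehyde. Methanol gives up H7 from carbon and H6 from oxygen, so the H7-C7 bond breaks and the O6-H6 bond breaks. The aldehyde takes up both hydrogens: the H7-C9 bond forms at carbon, and the H6-O3 bond forms at oxygen. Each hydrogen thus passes between two atoms of the same element, H7 from carbon to carbon and H6 from oxygen to oxygen. With two hydrogens gone from its ends, the C7-O6 bond rises to a double bond. With two hydrogens taken up at its ends, the C9-O3 bond drops to a single bond. The methylene carbon, the difluoromethyl group and the unnamed hydrogens carry no changing bond as drawn. The products are formaldehyde, `[CH2:7]=[O:6]`, and the alcohol `[OH:3][CH2:9]CC(F)F`, whose new hydroxyl group is O3 with the former H6 and whose C9 now bears the former H7 beside its original hydrogen.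

Both barriers count from the separated molecules, at B3LYP-D3(BJ)/def2-SVP, with geometries and harmonic frequencies of that level, as ideal gases at 298.15 K and 1 atm each; in this class two molecules meet at the saddle point. The Gibbs free energy of activation is the electronic barrier plus the changes in zero-point energy and thermal enthalpy, plus the entropy term, which is minus the temperature times the change in entropy. This reaction's barrier: 20.5 kcal/mol in electronic energy, 30.2 kcal/mol in free energy; the correction is +9.7 kcal/mol. Two molecules become one unit at the saddle point, so free motion turns into vibration: the entropy term alone comes to +12.9 kcal/mol. In the 91 reactions counted for this class the median correction is +9.7 kcal/mol, four in five from +8.9 kcal/mol to +10.4 kcal/mol; here it lies inside that range. What to try on a further reaction of the class: add 9.7 kcal/mol, allow a margin of 0.8 kcal/mol; at least four cases in five stayed inside that. For this reaction the sum is 30.2 kcal/mol, the computed barrier 30.2 kcal/mol: a gap of 0.0 kcal/mol, inside the margin.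

How often such an estimate holds was counted on some computed cases of the class; for further cases it may hold less often.

This step's electronic barrier is better taken from ωB97M-V/def2-TZVP, which on the same geometries gives 30.0 kcal/mol.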